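Let us start at the reactant end of the path, with every bond still as drawn. You have `C/[CH:6]=[C:4](\O)[CH:7]=[O:2]`. Read it with me. C6 carries a methyl group and is double-bonded to C4. C4 bears the hydroxyl group and is joined by a single bond to C7. C7 is the aldehyde carbon, double-bonded to O2. So the chain runs C6, C4, C7, O2: four atoms in a row, two double bonds with a single bond between them.

Now the product, `C[CH:6]1[O:2][CH:7]=[C:4]1O`. What is new? The two ends of the chain are joined, and the molecule has become a ring of four atoms, three carbons and one oxygen. C6-O2 forms. C4-C6 drops to a single bond. C4-C7 rises to a double bond. C7-O2 drops to a single bond. One new bond, and three others that swap their order around it. At the saddle point the reacting atoms form a ring of four atoms as well.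

That leaves you with questions which the drawing cannot answer. How high is the climb? Where on the way does the transition state lie? How far has the new bond come at a given place?

Two conventions, and then we walk. On the bonding, bond orders are Wiberg bond orders in the IAO basis and charges are IAO charges. On the energies, what follows is electronic energy at B3LYP-D3(BJ)/def2-SVP in the gas phase wherever nothing else is named, with each barrier counted from the minimum at the reactant end of the path.

Where do the two chain ends stand near the start of the stretch? Look at the distance between C6 and O2 and at the energy of the molecule there: 7% into the stretch of the path in which the bonds change, the electronic energy at B3LYP-D3(BJ)/def2-SVP in the gas phase stands at 40.3 kcal/mol above the minimum at the reactant end of the path; C6-O2 is 2.30 Å long (bond order 0.15).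

How many acts does the journey have? In the calculation, the path has a single stage. You have just one new bond to keep your eye on. Ask where it reaches its midpoint: C6-O2 is half changed at 49% of the stretch of the path in which the bonds change.

And the top? On this path the transition state comes at 54% of that stretch. Put as a verdict, judged by how far the bond changes have come, the transition state is central.

How high is that top? The computed path shows a barrier of 56.8 kcal/mol in electronic energy above the minimum at the reactant end of the path at B3LYP-D3(BJ)/def2-SVP in the gas phase. Single-point energies on the same geometries yield a barrier of 55.4 kcal/mol in electronic energy above the minimum at the reactant end of the path at ωB97M-V/def2-TZVP//B3LYP-D3(BJ)/def2-SVP in the gas phase.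

Now cross over to the product side. Look again at the same pair of atoms, C6 and O2, and at the energy of the closing ring: 74% into the stretch of the path in which the bonds change, the electronic energy at B3LYP-D3(BJ)/def2-SVP in the gas phase stands at 53.1 kcal/mol above the minimum at the reactant end of the path; C6-O2 is 1.81 Å long (bond order 0.75).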